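On the board we have `O=[C:10]1[O:6][C@H:7]2[CH:3]=[CH:8][C@:1]1(C(F)(F)F)[CH:2]=[C:4]2C1CC1>>O=[C:10]=[O:6].FC(F)(F)[c:1]1[cH:8][cH:3][cH:7][c:4](C2CC2)[cH:2]1`. Let us begin with what the drawing puts on the reacting atoms. C1 bears the trifluoromethyl group and is bonded to the carbonyl carbon C10. C7 bears a hydrogen and is bonded to the ring oxygen O6. The cyclopropyl group stands on C4, next to C7. C10 and O6 make up the two-atom bridge between C1 and C7, and the other two bridges carry the double bonds C3-C8 and C2-C4.

As drawn, from left to right, this step is a retro-Diels-Alder loss of carbon dioxide from the bicyclic adduct of a 2-pyrone and an alkyne.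

Two bonds break as drawn, C1-C10 and C7-O6. C10 and O6 then leave as carbon dioxide, and C1, C8, C3, C7, C4 and C2 remain as a benzene ring.

What should the climb look like from the structures? The forecaster reasoned that the trifluoromethyl group would make C1-C10 somewhat readier to stretch. The forecaster expected the cyclopropyl group to help by conjugating with the ring as it forms. The forecaster judged that each group would play a minor part. The forecaster reasoned that the new benzene ring and the two carbon-oxygen double bonds of the departing molecule would outweigh the two single bonds lost, so the step should release a great deal of energy.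

For the numbers we now put up, energies are given in electronic energy at ωB97M-V/def2-TZVP//B3LYP-D3(BJ)/def2-SVP in the gas phase, unless something else is named, and a barrier is counted from the reactant at its lowest located minimum. For this saddle point the calculation finds a barrier of 20.0 kcal/mol in electronic energy above the reactant at its lowest located minimum at ωB97M-V/def2-TZVP//B3LYP-D3(BJ)/def2-SVP in the gas phase. On the height of the climb, the blind forecast of 27.0 kcal/mol for the barrier in electronic energy above the reactant at its lowest located minimum at ωB97M-V/def2-TZVP//B3LYP-D3(BJ)/def2-SVP in the gas phase was 7.0 kcal/mol too high.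

Now we move the zero of the count. The end of the path offers a second starting point, and from there we write a barrier of 19.8 kcal/mol in electronic energy above the minimum at the reactant end of the path at ωB97M-V/def2-TZVP//B3LYP-D3(BJ)/def2-SVP in the gas phase.

Next we keep the structures and change the method. With the saddle point and the minima on both sides kept as optimised at B3LYP-D3(BJ)/def2-SVP, the barrier in electronic energy above the reactant at its lowest located minimum in the gas phase comes to 15.1 kcal/mol at B3LYP-D3(BJ)/def2-SVP, 14.3 kcal/mol at B3LYP-D3(BJ)/6-31G(d), 13.5 kcal/mol at B3LYP-D3(BJ)/def2-TZVP, 20.3 kcal/mol at ωB97X-D/def2-SVP and 20.0 kcal/mol at ωB97M-V/def2-TZVP. We can take the shifts in turn. Within the same functional, in electronic energy in the gas phase, the change from B3LYP-D3(BJ)/def2-SVP to B3LYP-D3(BJ)/6-31G(d)//B3LYP-D3(BJ)/def2-SVP moves the barrier, counted from the reactant at its lowest located minimum, by 0.8 kcal/mol, which counts as about the same. With the other basis, in electronic energy in the gas phase, the change from B3LYP-D3(BJ)/def2-SVP to B3LYP-D3(BJ)/def2-TZVP//B3LYP-D3(BJ)/def2-SVP lowers the barrier, counted from the reactant at its lowest located minimum, by 1.6 kcal/mol. Then the functional itself changes, and in electronic energy in the gas phase, the change from B3LYP-D3(BJ)/def2-SVP to ωB97X-D/def2-SVP//B3LYP-D3(BJ)/def2-SVP raises the barrier, counted from the reactant at its lowest located minimum, by 5.2 kcal/mol.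

Where does the step lead? We note a reaction energy in electronic energy between the minima at the two ends of the path at B3LYP-D3(BJ)/def2-SVP in the gas phase that comes to -55.2 kcal/mol. We also note a reaction energy in electronic energy between the minima at the two ends of the path at ωB97M-V/def2-TZVP//B3LYP-D3(BJ)/def2-SVP in the gas phase that comes to -49.2 kcal/mol. Last comes a reaction energy in electronic energy between the separate, relaxed molecules of the two sides at ωB97M-V/def2-TZVP//B3LYP-D3(BJ)/def2-SVP in the gas phase that comes to -45.1 kcal/mol. The blind forecast of -52.0 kcal/mol for the reaction energy in electronic energy between the separate, relaxed molecules of the two sides at ωB97M-V/def2-TZVP//B3LYP-D3(BJ)/def2-SVP in the gas phase was 6.9 kcal/mol too low.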